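The ring of atoms in which the bonds change is the six-membered ring of the reactant, and the reaction as drawn is `COc1ccccc1[C:2]1=[C:5](C)[CH2:7][S@:1](=O)[O:6][CH2:9]1>>COc1ccccc1[C:2]([C:5](C)=[CH2:7])=[CH2:9].O=[S:1]=[O:6]`.

As drawn, from left to right, this step is a retro-hetero-Diels-Alder loss of sulfur dioxide from a sultine to a diene.

What does this ring hold? Going round it, C2 is double-bonded to C5, C5 is single-bonded to the methylene carbon C7, C7 to the sulfur S1, S1 to the oxygen O6, O6 to the methylene carbon C9, and C9 back to C2. That makes six ring atoms: four carbons, one sulfur and one oxygen. The sulfur also carries a second oxygen outside the ring, drawn with a double bond, and S1 is drawn with a defined configuration.

Which bonds break? Two single bonds of the ring do: C7-S1 breaks and C9-O6 breaks. They stand on either side of the link between S1 and O6. No new bond forms between atoms that were apart in the reactant. The ring opens at both places, so S1 and O6 leave as one unit with the outer oxygen, and the four carbons stay behind as an open chain running C7, C5, C2, C9.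

What becomes of the bonds that stay? C7-C5 rises to a double bond. C2-C9 rises to a double bond. O6-S1 rises to a double bond, and the small product, `O=S=O`, is sulfur dioxide, with two double bonds at sulfur. C5-C2 drops to a single bond. The one double bond of the carbon chain thus gives way to the two double bonds of the diene `C=C(C)C(=C)c1ccccc1OC`.

What do the reacting atoms bear? C2 carries a benzene ring, which has a methoxy group on the ring carbon next to the point of attachment. C5 carries a methyl group. C7 and C9 carry two hydrogens each and no other group, and they end up as the two methylene ends of the diene. The aryl group and the methyl group therefore stand on the two inner carbons of the diene, on neighbouring atoms.

What shape do the reacting atoms take at the transition state? They form a ring of six atoms there, and the transition state is endo.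

At B3LYP-D3(BJ)/def2-SVP in the gas phase: electronic energies, counted from the minimum at the reactant end of the path; a bond's progress is the share made of its change in Wiberg bond order between the path's two ends.

This step's barrier is 17.1 kcal/mol and its reaction energy +7.3 kcal/mol.

The saddle point in numbers: C7-S1 2.21 Å (bond order 0.45) and C9-O6 2.02 Å (bond order 0.37).

There the two breaking bonds have come 55% of their way on the mean; in its class, 85 steps computed alike, the median is 55% and eight of ten lie between 52% and 57%: this step lies inside that span.

Up to a reaction energy of +7.3 kcal/mol, their median, these steps make up the less uphill half, with saddle points at a median of 54%; the other half at 57%: in this class the bonds have come less far at the saddle points of the less uphill steps; this step is of the less uphill half.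

Over 154 classes computed alike the classes' saddle points lie at a median of 26% in the most downhill third of the classes, by their median reaction energies (-108.0 kcal/mol to -35.0 kcal/mol), of 39% in the middle third and of 51% in the third at the uphill end (-10.0 kcal/mol to +38.3 kcal/mol); this step's class, at +7.3 kcal/mol, stands in the last third; for related steps textbooks know this direction, the more downhill the earlier the saddle point, as the Hammond postulate.

Eight of ten or more of the steps of this step's class keep within 3 points of its median; allow for as much on a next step of the class; less far the less uphill that next step is.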